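`CC(=O)c1cccc([C:4]#[N+:5][S-:7])c1.Br[C:1]#[CH:9]`

The bonds to be made are C4-C1 and S7-C9 in `CC(=O)c1cccc([C:4]#[N+:5][S-:7])c1.Br[C:1]#[CH:9]>>CC(=O)c1cccc(-[c:4]2[n:5][s:7][cH:9][c:1]2Br)c1`. As drawn, from left to right, this step is a 1,3-dipolar cycloaddition of a nitrile sulfide to an alkyne. The nitrile sulfide is a chain of three atoms, C4, N5 and S7, attached to a benzene ring through C4. C4 is joined to N5 by a triple bond. N5 carries a formal positive charge and S7 a formal negative charge, and S7 has N5 as its single neighbour. On the benzene ring, an acetyl group stands meta to the carbon that bears C4, and every bond of that group is drawn alike on both sides of the reaction. The alkyne is a two-carbon unit with a triple bond between C1 and C9. C1 bears the bromine atom and C9 bears the hydrogen atom, so the two ends of the alkyne differ. The drawn pairing joins the bromine-bearing C1 to C4 of the chain and the hydrogen-bearing C9 to the sulfur end, S7. Two bonds form, and none of the bonds drawn in the reactants breaks outright. C4-N5 and C1-C9 are drawn as triple bonds on the left and as ring bonds on the right. The product, `CC(=O)c1cccc(-[c:4]2[n:5][s:7][cH:9][c:1]2Br)c1`, is a neutral molecule with one new five-membered ring, an isothiazole, in which nitrogen and sulfur are neighbours. In that ring, C4 bears the acetyl-substituted benzene ring, C1 keeps the bromine atom and C9 keeps the hydrogen atom. The geometries come from B3LYP-D3(BJ)/def2-SVP; the barriers, electronic energies in the gas phase, count from the separated molecules. 6.9 kcal/mol at B3LYP-D3(BJ)/def2-SVP, 8.9 kcal/mol at B3LYP-D3(BJ)/def2-TZVP: this step's barrier moves by +2.0 kcal/mol between the two. Eight of ten of the 322 steps of its class computed alike show a move between +1.8 kcal/mol and +3.4 kcal/mol, with a median of +2.3 kcal/mol: this step lies inside that span. In eight of ten or more of these steps the class's median, added to the barrier at B3LYP-D3(BJ)/def2-SVP, gave the barrier at B3LYP-D3(BJ)/def2-TZVP to within 1.1 kcal/mol: on a next step of the class computed alike allow for that much. For this step too the sum came within the allowance: 9.2 kcal/mol, 0.3 kcal/mol from its barrier at B3LYP-D3(BJ)/def2-TZVP; without the median added the miss is 2.0 kcal/mol; this step is one of the 322 steps counted.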